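At the reactant end of the path the drawing holds two molecules, `c1ccc([C:1]#[N+:3][S-:4])cc1` and `Cl[C:9]#[CH:5]`. In the first, a phenyl ring carries C1, C1 is joined to N3 by a triple bond, and N3 is joined to S4 by a single bond; the formal charges are plus on N3 and minus on S4. In the second, C9 and C5 share a triple bond, C9 carries the chlorine and C5 carries the hydrogen. The whole change as drawn is `c1ccc([C:1]#[N+:3][S-:4])cc1.Cl[C:9]#[CH:5]>>Cl[c:9]1[s:4][n:3][c:1](-c2ccccc2)[cH:5]1`. The step drawn here, read from left to right, is a 1,3-dipolar cycloaddition of a nitrile sulfide to an alkyne. The right-hand side shows `Clc1cc(-c2ccccc2)ns1`, a molecule with a five-membered ring of sulfur, nitrogen and three carbon atoms, with the chlorine and the phenyl ring as its two substituents.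

Reading the labels across the arrow, two bonds form: C1-C5 joins the carbon that bears the phenyl ring to the carbon that bears the hydrogen, and S4-C9 joins the sulfur to the carbon that bears the chlorine. C1, N3 and S4 supply three ring atoms, C5 and C9 the other two. C1-N3 and C5-C9 are drawn triple on the left and stand as ring bonds on the right. The drawn structures carry the bond changes and stop there; the energy along the path is for the calculation to tell. Here the level is B3LYP-D3(BJ)/def2-SVP in the gas phase, energies are told in electronic energy and a barrier is measured from the complex of the two partners, save where something else is named. The bond orders are of Wiberg's kind, in the IAO basis.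

How high is the barrier that separates the complex of the two molecules from the new ring? The calculation finds a 13.3 kcal/mol barrier at B3LYP-D3(BJ)/def2-SVP in the gas phase, in electronic energy, above the complex of the two partners. Beside it stands a 15.9 kcal/mol barrier at ωB97M-V/def2-TZVP//B3LYP-D3(BJ)/def2-SVP in the gas phase, in electronic energy, above the complex of the two partners. Where does the transition state lie? The transition state comes at 22% of the stretch of the path in which the bonds change. How far have the two forming bonds, C1-C5 and S4-C9, gone at that place? The two forming bonds have made 18% of their change in bond order at the transition state, on average: by that measure (under 40% early, over 60% late) it is early; where it lies on the way, in per cent of the stretch, is another measure. The path runs in one stage.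

The atoms to watch along the path are C1 and C5 on one side of the new ring and S4 and C9 on the other. At 50% of the stretch of the path in which the bonds change, the electronic energy at B3LYP-D3(BJ)/def2-SVP in the gas phase is 3.4 kcal/mol below the complex of the two partners, with C1-C5 at 1.91 Å (bond order 0.71), S4-C9 at 2.49 Å (0.59). The pairs C1 with C5 and S4 with C9 are the ones to read again. At 100% of that stretch the energy is -68.7 kcal/mol, with C1-C5 at 1.48 Å (bond order 1.18), S4-C9 at 1.87 Å (1.07). The path goes on beyond the point at 100% of that stretch: the energy there is still 10.4 kcal/mol above the minimum at the product end of the path. The calculation gives a reaction energy of -79.1 kcal/mol at B3LYP-D3(BJ)/def2-SVP in the gas phase, in electronic energy, between the minima at the two ends of the path.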